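`O=[N+]([O-])c1cccc([C:6](=[CH:1]/[CH:4]=[CH2:11])/[CH:2]=[CH:7]\[CH3:8])c1`

Start from the drawing. C8 is a methyl carbon and carries H8, C11 is a methylene end, and the chain between them runs C8, C7, C2, C6, C1, C4, C11. C7, C2, C1 and C4 each carry one hydrogen. The one group that varies sits on C6, the middle atom of that chain: a 3-nitrophenyl ring in `C=C/C=C(\C=C/C)c1cccc([N+](=O)[O-])c1` and an ethyl group in `C=C/C=C(\C=C/C)CC`. H8-C8 breaks and H8-C11 forms, and these are the two bonds made or lost. C8-C7, C2-C6 and C1-C4 rise to double bonds, while C7-C2, C6-C1 and C4-C11 drop to single bonds. So the group stands on an atom that keeps its neighbours, three bonds from C8 and three bonds from C11. Written without labels, the two sides of each reaction are the same structure.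

From the structures alone, the forecaster pictured the seven carbons as an odd array with the hydrogen bridging its ends. It reasoned, mistakenly, that C6 would carry odd-electron density as the bonds equalized; in such an array the odd electron is spread over C8, C2, C1 and C11, and C6 lies at a node. On that mistaken premise, the forecaster expected a group able to take up that density to help the transition state beyond what it does for the reactant. To the forecaster, ethyl would offer weak help. The forecaster argued that the aryl ring would conjugate with C6 through its full pi system, and it thought the nitro group would strengthen the ring's capacity to accept density. The forecaster assumed that the ring in the reactant would be twisted partly out of conjugation, and it inferred that more of the benefit would appear at the transition state. The forecaster expected the 3-nitrophenyl member to have the lower barrier, and it guessed a definite size for the gap.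

Unless something else is named, an energy here is an electronic energy at ωB97M-V/def2-TZVP on geometries from B3LYP-D3(BJ)/def2-SVP in the gas phase, and a barrier is counted from the reactant at its lowest located minimum. On the order of the two members: the blind forecast that the 3-nitrophenyl member would have the lower barrier holds: the barrier in electronic energy above the reactant at its lowest located minimum at ωB97M-V/def2-TZVP//B3LYP-D3(BJ)/def2-SVP in the gas phase for the ethyl member, 28.5 kcal/mol, is higher than that for the 3-nitrophenyl member, 27.3 kcal/mol. And for the size of the gap, the blind forecast of 2.0 kcal/mol for the gap by which the 3-nitrophenyl member would lie below the other, both barriers taken in electronic energy above the reactant at its lowest located minimum at ωB97M-V/def2-TZVP//B3LYP-D3(BJ)/def2-SVP in the gas phase, came out 0.8 kcal/mol too large, which counts as a hit. The barrier in electronic energy above the reactant at its lowest located minimum at ωB97M-V/def2-TZVP//B3LYP-D3(BJ)/def2-SVP in the gas phase of the 3-nitrophenyl member lies 1.2 kcal/mol below that of the ethyl member.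

Next, the transition states, with the group on C6 in mind. The bonds to ask about are the two that H8 moves between. Bond orders are Wiberg bond orders in the IAO basis, at B3LYP-D3(BJ)/def2-SVP. For the distances to H8, H8-C11 at the transition state of the ethyl member, 1.37 Å, and H8-C8, 1.38 Å, are about the same. Turning to the other member, H8-C11 at the transition state of the 3-nitrophenyl member, 1.37 Å, and H8-C8, 1.37 Å, are about the same. How far each bond has come is the next question. At the transition state of the ethyl member, H8-C8 and H8-C11 are about equally far along, and H8-C8 and H8-C11 are about equally far along at the transition state of the 3-nitrophenyl member. The two members are about the same in the H8-C11 distance, the H8-C8 distance, the share of its change in bond order that H8-C11 has made and the share of its change in bond order that H8-C8 has made, all at the transition state. Along the path, the transition state is central in both members. At the end of the step, the reaction energy in electronic energy between the separate, relaxed molecules of the two sides at ωB97M-V/def2-TZVP//B3LYP-D3(BJ)/def2-SVP in the gas phase for the ethyl member, 0.0 kcal/mol, and that for the 3-nitrophenyl member, 0.0 kcal/mol, are about the same. One more look at the barriers: the barrier in electronic energy above the reactant at its lowest located minimum at B3LYP-D3(BJ)/def2-SVP in the gas phase for the ethyl member, 20.9 kcal/mol, and that for the 3-nitrophenyl member, 21.0 kcal/mol, are about the same.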